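`CC[C:6](=[O:9])/[C:5](F)=[C:4](/C)[O:2][C:1](C)=O>>CC/[C:6]([O:9][C:1](C)=O)=[C:5](\F)[C:4](C)=[O:2]`

`CC[C:6](=[O:9])/[C:5](C(F)(F)F)=[C:4](/C)[O:2][C:1](C)=O>>CC/[C:6]([O:9][C:1](C)=O)=[C:5](\C(F)(F)F)[C:4](C)=[O:2]`

Read from left to right, both reactions drawn here are of one class: each is a 1,5-shift of an acyl group between the two oxygens of an enol ester of a 1,3-dicarbonyl compound.

The single change between the two structures is the group on C5: a fluorine atom in the fluoro member, a trifluoromethyl group in the trifluoromethyl member. The rest of the two drawings is identical. Each reactant holds a ketone at C6, where O9 is doubly bonded and an ethyl group is attached. C6 is joined to C5, and C5 is doubly bonded to C4. C4 carries a methyl group and O2, and O2 bears an acetyl group through its carbonyl carbon, C1.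

The bond changes are common to both members. O9-C1 forms and O2-C1 breaks, so the acetyl group passes from O2 to O9. In the same step, C6-C5 rises to a double bond and C4-O2 rises to a double bond, while O9-C6 drops to a single bond and C5-C4 drops to a single bond.

The varied group therefore sits on C5, the middle atom of the chain O9, C6, C5, C4, O2. Its own bond to C5 is untouched, and C5 is bonded to neither O9 nor O2; it stands next to C6 and C4, the carbons that bear those two oxygens.

Each product is again an enol ester, now with the acetyl group on O9. C6 carries the ethyl group and O9 and is doubly bonded to C5, and C4 is a ketone carbon bearing its methyl group, with O2 as the carbonyl oxygen.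

No structure is optimised anew for either level: the geometries are those of B3LYP-D3(BJ)/def2-SVP; at 1.0 kcal/mol or less a gap counts as too close to call; a barrier means, for both members, the height above the reactant at its lowest located minimum; electronic energy and the gas phase apply to every barrier here.

The fluoro member comes to a barrier of 20.4 kcal/mol at M06-2X/def2-TZVP, the trifluoromethyl member to one of 13.8 kcal/mol; the trifluoromethyl member's is the lower by 6.6 kcal/mol.

At ωB97M-V/def2-TZVP, the fluoro member has a barrier of 18.0 kcal/mol and the trifluoromethyl member one of 11.7 kcal/mol; the trifluoromethyl member's is the lower by 6.3 kcal/mol.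

From M06-2X/def2-TZVP to ωB97M-V/def2-TZVP the fluoro member's barrier moves by -2.4 kcal/mol and the trifluoromethyl member's by -2.1 kcal/mol; the gap between the two, counted as the trifluoromethyl member's barrier less the fluoro member's, changes from -6.6 kcal/mol to -6.3 kcal/mol, by 0.3 kcal/mol.

With 311 pairs of 235 reactions of this class counted, 2.3 kcal/mol is the median size of a barrier's move and 0.2 kcal/mol that of a gap's; eight of ten gaps move by 0.4 kcal/mol or less; counted over the 170 pairs whose gap is called at M06-2X/def2-TZVP: the same order at ωB97M-V/def2-TZVP in 158, the other order in none, too close to call in 12; the count takes in this pair too.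

Should a further pair of this class come up, the gap at M06-2X/def2-TZVP stands for the gap at ωB97M-V/def2-TZVP, give or take 0.4 kcal/mol in eight cases of ten; a barrier by itself moves by 2.3 kcal/mol in the median, at least twice as far as a gap (0.2 kcal/mol); these numbers leave aside how near either level comes to the truth.

Here the gap moves by 0.3 kcal/mol, which is within the allowance of 0.4 kcal/mol; the pair's order holds: the trifluoromethyl member has the lower barrier at M06-2X/def2-TZVP and at ωB97M-V/def2-TZVP.

How often such an estimate holds was counted on some computed cases of the class; for further cases it may hold less often.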